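In `Br[c:8]1[cH:3][cH:7]o[cH:4]1.CC1(C)CC(C)(C)[C:6]1=[S:2]>>CC1(C)CC(C)(C)[C:6]12[C@H:7]1O[C@H:4]([C:8](Br)=[CH:3]1)[S:2]2`, a bromine atom sits on C8, the ring carbon bonded directly to the reacting carbon C4, and the reacting carbon C6 is flanked by two quaternary ring carbons, each of which bears two methyl groups. As drawn, from left to right, this step is a hetero-Diels-Alder reaction of a diene with a thiocarbonyl compound. The diene `Br[c:8]1[cH:3][cH:7]o[cH:4]1` is a furan with that bromine as its one substituent: the ring oxygen links C4 and C7, the two diene ends, and each of these carries a hydrogen, as does C3. The thiocarbonyl compound `CC1(C)CC(C)(C)[C:6]1=[S:2]` is a cyclobutane in which a methylene group links the two quaternary carbons and C6 holds the sulfur S2 by a double bond. Two bonds form: C7-C6 joins one diene end to the thiocarbonyl carbon, and C4-S2 joins the other diene end to the sulfur. Inside the furan ring, C7-C3 drops to a single bond, C8-C4 drops to a single bond, and C3-C8 rises to a double bond. In the thiocarbonyl group, C6-S2 drops to a single bond. What is new in the product is a six-membered ring of C4, C8, C3, C7, C6 and S2, spanned by the oxygen between C4 and C7. C4 now bears oxygen, sulfur and a hydrogen; C7 bears oxygen, C6 and a hydrogen; C6 is a spiro carbon shared with the cyclobutane; and S2 is a sulfide sulfur between C6 and C4. On geometries from B3LYP-D3(BJ)/def2-SVP throughout: electronic energies in the gas phase, with barriers from the separated molecules. At B3LYP/def2-SVP this step's barrier is 26.3 kcal/mol, at B3LYP-D3(BJ)/def2-SVP 14.3 kcal/mol: a move by -12.0 kcal/mol. Computed alike, 148 steps of its class show a median move of -12.4 kcal/mol; eight of ten are found in the span from -14.7 kcal/mol to -9.6 kcal/mol: this step lies inside that span. What carries over to a next step computed alike is the barrier at B3LYP/def2-SVP plus the class's median, with an allowance of 2.8 kcal/mol, as an estimate of the barrier at B3LYP-D3(BJ)/def2-SVP: it held in eight of ten or more of these steps. With nothing added this step's barriers at B3LYP/def2-SVP and at B3LYP-D3(BJ)/def2-SVP lie 12.0 kcal/mol apart; with the median added the sum reads 13.9 kcal/mol and misses by 0.4 kcal/mol: within the allowance. This step belongs to the 148 steps counted.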